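The step `CC[C:6]1=[CH:2][CH2:3][N:9]1C(C)=O>>CC/[C:6]([CH:2]=[CH2:3])=[N:9]\C(C)=O` requires one bond to be broken and none to be made: N9-C3 breaks. The reactant `CC[C:6]1=[CH:2][CH2:3][N:9]1C(C)=O` holds a ring of four atoms, N9, C6, C2 and C3, with an acetyl group on N9 and an ethyl group on C6. Opening that ring rearranges the bonds around it. N9-C6 rises to a double bond. C2-C3 rises to a double bond. C6-C2 drops to a single bond. In the product `[CH2:3]=[CH:2]/[C:6](CC)=[N:9]/C(C)=O` the atoms form an open chain that runs C3, C2, C6, N9, and the acetyl group stays on N9 while the ethyl group stays on C6. C3 carries two hydrogens on both sides of the arrow, and C2 carries one.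

The step drawn here, read from left to right, is a ring opening of N-acyl-2-azetines to N-acyl-1-azadienes.

The saddle point and the minima on both sides were optimised at B3LYP-D3(BJ)/def2-SVP, and each further level in this account is a single point on those optimised structures. Three questions stay open from the drawing alone. How high does the saddle point lie above the reactant? How much energy separates the two sides of the arrow? By how much do these numbers differ from one level to the next?

Energies are given in electronic energy at B3LYP-D3(BJ)/def2-SVP in the gas phase, unless something else is named, and a barrier is counted from the reactant at its lowest located minimum. The calculation at the geometry's own level yields a barrier of 35.5 kcal/mol in electronic energy above the reactant at its lowest located minimum at B3LYP-D3(BJ)/def2-SVP in the gas phase. For the two sides of the arrow, it finds a -7.9 kcal/mol reaction energy in electronic energy between the separate, relaxed molecules of the two sides at B3LYP-D3(BJ)/def2-SVP in the gas phase.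

The second level in the series brings a barrier of 38.8 kcal/mol in electronic energy above the reactant at its lowest located minimum at M06-2X/6-311+G(d,p)//B3LYP-D3(BJ)/def2-SVP in the gas phase. How large is the shift against the starting level? Going from B3LYP-D3(BJ)/def2-SVP to M06-2X/6-311+G(d,p)//B3LYP-D3(BJ)/def2-SVP, in electronic energy in the gas phase, raises the barrier, counted from the reactant at its lowest located minimum, by 3.3 kcal/mol. The two sides of the arrow now stand at a -7.5 kcal/mol reaction energy in electronic energy between the separate, relaxed molecules of the two sides at M06-2X/6-311+G(d,p)//B3LYP-D3(BJ)/def2-SVP in the gas phase.

The third level in the series brings a barrier of 38.7 kcal/mol in electronic energy above the reactant at its lowest located minimum at ωB97X-D/6-311+G(d,p)//B3LYP-D3(BJ)/def2-SVP in the gas phase. The same question applies to this number, measured once again against the starting level. Going from B3LYP-D3(BJ)/def2-SVP to ωB97X-D/6-311+G(d,p)//B3LYP-D3(BJ)/def2-SVP, in electronic energy in the gas phase, raises the barrier, counted from the reactant at its lowest located minimum, by 3.2 kcal/mol. For the two sides of the arrow, the last single point yields a -6.7 kcal/mol reaction energy in electronic energy between the separate, relaxed molecules of the two sides at ωB97X-D/6-311+G(d,p)//B3LYP-D3(BJ)/def2-SVP in the gas phase.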